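Which bonds form and which break? `C[C-:14]=[N+:13]=[N:8][OH:10]>>C/[CH:14]=[N:13]/[N:8]=[O:10]` is the first reaction. In it, C14-H10 forms and O10-H10 breaks. H10 starts on the oxygen O10 and ends on the carbon C14. Two further bonds along the chain change their order: N8-O10 rises to a double bond, and N8-N13 drops to a single bond. `[H]/N=[C:11](/C)[CH2:5]/[CH:4]=[NH+:2]\[CH-:12]N>>[H]/N=[C:11](/C)[CH:12](N)[NH:2][CH:4]=[CH2:5]` is the second reaction. In it, C12-C11 forms and C11-C5 breaks. C11 starts on the methylene carbon C5 and ends on C12, and it takes its methyl group and its imine group along. C4-C5 rises to a double bond, and N2-C4 drops to a single bond.

The reactant of the first reaction is a short open chain with no ring. A methyl group sits on C14, C14 is joined to N13, N13 to N8, and N8 carries a hydroxyl group made of O10 and H10. C14 bears a formal negative charge and N13 a formal positive charge, so the molecule is neutral overall. N13 stands between two double bonds, one to C14 and one to N8. The count of heavy atoms is five. Four bonds to hydrogen can be counted: three in the methyl group and O10-H10.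

The product has the same five heavy atoms in the same order. C14 now carries the former H10 beside the methyl group and keeps its double bond to N13. N13 is joined to N8 by a single bond, and N8 and O10 make up a nitroso group. Both formal charges have gone from the drawing, and so has the hydroxyl group. The product again has four bonds to hydrogen, three in the methyl group and C14-H10, but one of them is new. What stands at the end that was absent at the start is a nitroso group on the nitrogen N13 and a hydrogen on C14, the carbon that began with the negative charge.

The reactant of the second reaction is also an open chain with no ring, this time of eight heavy atoms. C11 bears a methyl group and an imine group whose nitrogen carries one hydrogen, and C11 is joined to the methylene carbon C5. C5 is joined to C4, which has one hydrogen and a double bond to N2. N2 has one hydrogen and the formal positive charge, and it is joined to C12. C12 has one hydrogen, the formal negative charge and an amino group. Counting along the chain gives eleven bonds to hydrogen: one at the imine nitrogen, three in the methyl group, two at C5, one at C4, one at N2, one at C12 and two in the amino group.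

In the product C11 still has its methyl group and its imine group, but its partner carbon is now C12. C12 keeps its hydrogen and its amino group and has four single bonds, to C11, to N2, to the amino nitrogen and to its hydrogen. N2 is neutral, keeps its hydrogen and links C12 to C4. C4 and C5 now make up a vinyl group on N2. Each hydrogen stays on the atom that carried it, and the count of bonds to hydrogen is eleven again. Both formal charges have gone here too.

Set next to each other, the two drawings share several features. Each reactant is neutral with a positive and a negative formal charge on neighbouring atoms, and each product has no formal charge. In each, the negatively charged carbon is the atom that receives the new bond. In each, two atoms of the chain lie between the old site of the moving unit and its new site. In each, one bond forms and one bond breaks. Other features part them. What moves in the first reaction is a lone hydrogen atom, and in the second a carbon with a methyl group and an imine group on it. The bond that breaks starts from oxygen in the first reaction and joins two carbons in the second. The chain of the first reaction has two nitrogens and an oxygen in it, that of the second has one nitrogen in its backbone, with two further nitrogens in its side groups. Side by side, in the first reaction a hydrogen is among the atoms whose bonds form or break, in the second reaction none is; both start from one molecule and end as one; the two are paired because their electronic barriers lie within 5.0 kcal/mol, their heavy atoms within three, they share no molecule and are not of one class.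

Each barrier is counted from the minimum at the reactant end of the path; all stand at ωB97M-V/def2-TZVP on geometries from B3LYP-D3(BJ)/def2-SVP in the gas phase. Zero-point and thermal terms come from a frequency calculation at B3LYP-D3(BJ)/def2-SVP, at 298.15 K. For the first reaction, in kcal/mol: 19.2 in electronic energy, 16.7 with zero-point energy, 15.9 as an enthalpy, 17.5 as a free energy (harmonic, 1 atm), 17.4 as a free energy (low modes after Grimme, 1 M). The second reaction's barrier in kcal/mol: electronic energy 19.2; with zero-point energy 18.8; enthalpy 17.9; free energy (harmonic, 1 atm) 20.9; free energy (low modes after Grimme, 1 M) 20.2.

Each arrow in the drawings has one molecule on its left and one on its right. A move of the standard state from 1 atm to 1 M changes neither free-energy barrier: one species goes in and one saddle point comes out in each reaction. The low modes' treatment after Grimme moves the first reaction's barrier by about -0.1 and the second's by about -0.6 kcal/mol in the last step, apart from the standard state.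

The two barriers, within 1.0 kcal/mol of each other in electronic energy, lie 2.8 kcal/mol apart in free energy (low modes after Grimme, 1 M), the second reaction's the higher. Step by step, the first reaction's barrier less the second's changes by -2.1 with zero-point energy, by +0.1 on the way to enthalpy, by -1.4 on the way to free energy and by +0.6 kcal/mol in the last step: together -2.8 kcal/mol, from 0.0 kcal/mol in electronic energy to -2.8 kcal/mol in free energy (low modes after Grimme, 1 M); a plus raises the first reaction's barrier against the second's. No other step moves the gap as far as zero-point energy does; among pairs of this kind (a hydrogen at the changing bonds in one reaction alone; both from one molecule to one) drawn as this one is, computed alike, in which one step leads at all, it is that step in 74 of every 100; the parts of zero-point energy and of the last step have opposite signs. Zero-point energy shifts the first reaction's barrier by -2.5 and the second reaction's by -0.4 kcal/mol; 2.1 kcal/mol lies between the two steps, and the lower one is the first reaction's.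

O10-H10 sits in the hydroxyl group that N8 carries, at the open end of the chain that runs from C14 through N13. The first reaction has four modes above 2,500 cm-1 in the reactant and three at the saddle point; the second has eleven and eleven; in both the first count equals the number of bonds to hydrogen atoms; the first reaction has one such mode fewer at its saddle point and one bond to hydrogen that breaks, O10-H10; the second reaction has none fewer and none that breaks. Both molecules carry bonds to hydrogen beside everything else: of the two zero-point steps the modes above 2,500 cm-1 give -5.3 in the first reaction and +0.1 kcal/mol in the second, 5.4 kcal/mol apart, the lower in the first reaction; all other modes together give +2.8 in the first and -0.5 kcal/mol in the second. For the pair of a hydrogen shift and a carbon shift, as in 79 of 100 pairs of this kind, the reaction with a hydrogen among the atoms whose bonds form or break has the lower zero-point step; this share is counted over all pairs of the kind, and asks only which zero-point step is the lower. The modes above 2,500 cm-1 are the stretches of the bonds to hydrogen; in the first reaction the hydrogen whose bond breaks has no such stretch at the saddle point, and that stretch's zero-point energy comes off the barrier; all other modes together take back 3.3 kcal/mol of the 5.4 kcal/mol that the modes above 2,500 cm-1 put between the two zero-point steps.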